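Student: When this five-membered ring splits into a ketene and a three-membered ring, what does the saddle point look like and how high does it stand?

Let us read the drawing before anything else. The reactant is `[H]/N=[C:3]1/O[CH2:7][C:1](=O)[CH:9]1C`. Its ring holds five atoms: C3, the ring oxygen, C7, C1 and C9. C3 carries the imino nitrogen outside the ring and sits between the ring oxygen and C9. C7 is a methylene group between the ring oxygen and C1. C1 is the ketone carbon, and C9 next to it bears a methyl group. The products are `C[CH:9]=[C:1]=O`, which keeps C9 and C1, and `[H]/N=[C:3]1/O[CH2:7]1`, which keeps C3, the ring oxygen and C7.

Setting the two drawings side by side gives the list of changes. C7-C3 forms and closes the three-membered ring. C9-C3 breaks, and C7-C1 breaks. C9-C1 rises to a double bond. The four reacting carbon atoms make up a ring of four atoms at the transition state.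

What would one guess from the structures alone? A forecaster reasoned that two bonds are given up for one new bond, and that this new bond closes a small ring. It reasoned that the imino nitrogen and the oxygen on C3 should make that carbon ready to accept C7. It thought that the methyl group on C9 would help the growing ketene slightly. The forecaster judged that these aids would not remove the cost of making both products at once, and its barrier guess was made from that reasoning. For the geometry, the forecaster expected C7-C3 to be only beginning to form, since ring closure should be unfavourable until the other bonds are largely gone. It expected C9-C3 to be stretched well past its normal length, because letting go of it should allow the ketene to develop. The forecaster concluded that C9-C3 would be further along than C7-C3.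

Now the geometry of the saddle point. The calculation gives lengths of 1.64 Å for C7-C3 and 1.74 Å for C9-C3 and 2.51 Å for C7-C1 at the transition state. On the forming bond: the forecast of 2.05 Å for C7-C3 came out 0.41 Å too long. On the ring bond next to it: the forecast of 2.25 Å for C9-C3 came out 0.51 Å too long.

How far has each bond come? A word on terms: by bond order is meant the Wiberg bond order in the IAO basis, by charge the IAO charge, at B3LYP-D3(BJ)/def2-SVP on the data set's geometries. For the new bond, C7-C3 has made 69% of its change in bond order at the transition state. Of the two breaking bonds, C9-C3 has made 37% of its change in bond order, and C7-C1 has made 85% of its change in bond order. On the pair that the geometry question turned on: the blind forecast that C9-C3 would be further along than C7-C3 at the transition state does not hold: at the transition state, C9-C3 is less advanced than C7-C3. Between the two breaking bonds, C7-C1 is further along than C9-C3 at the transition state. For the ketene fragment the calculation gives a C9-C1 bond order of 1.25 at the transition state. Over the whole set, the three forming and breaking bonds have made 64% of their change in bond order on average, and the transition state is late.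

That leaves the energies. As a convention, energies are given in electronic energy at B3LYP-D3/TZVP in the gas phase, unless something else is named, and a barrier is counted from the reactant as the data set optimised it on its own. The RGD1 data set reports no path followed from this saddle point at a DFT level; it assigned the saddle point to this reaction with a trained classifier; the energies, at B3LYP-D3/TZVP, are the set's own, and the bond orders and charges are ours, at B3LYP-D3(BJ)/def2-SVP on the set's geometries. The calculation gives a barrier of 107.7 kcal/mol in electronic energy at B3LYP-D3/TZVP in the gas phase (above the reactant as the data set optimised it on its own). On this height: the blind forecast of 62.0 kcal/mol for the barrier in electronic energy at B3LYP-D3/TZVP in the gas phase (above the reactant as the data set optimised it on its own) came out 45.7 kcal/mol too low. For the two sides it gives a 58.9 kcal/mol reaction energy in electronic energy at B3LYP-D3/TZVP in the gas phase (between the molecules of the two sides, each as the data set optimised it on its own). For the way back, ketene and three-membered ring face a reverse barrier in electronic energy at B3LYP-D3/TZVP in the gas phase (above the separate products, each as the data set optimised it on its own) that comes to 48.8 kcal/mol.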